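`c1ccc(C[C@@H:1]([CH2:5][CH:8]=[CH2:7])[CH:9]=[CH2:2])cc1`

Six atoms make up the ring of the reacting atoms at the saddle point: C1, C5, C8, C7, C2 and C9, lying as in a boat. The step that passes through this ring is `c1ccc(C[C@@H:1]([CH2:5][CH:8]=[CH2:7])[CH:9]=[CH2:2])cc1>>c1ccc(C/[CH:1]=[CH:9]/[CH2:2][CH2:7][CH:8]=[CH2:5])cc1`. The step drawn here, read from left to right, is a Cope rearrangement.

Which bonds have to change? C1 is the branching carbon of the reactant: it bears a hydrogen, the benzyl group, C5 and C9. C5 leads on to C8, and C8 is double-bonded to C7. C9 is double-bonded to C2. These atoms form an open chain of six carbons, C7, C8, C5, C1, C9 and C2, with C5-C1 at its middle and with C7 and C2 at its ends. Reading the two drawings side by side, C7-C2 forms and C5-C1 breaks. C8-C5 rises to a double bond, and so does C1-C9. C7-C8 drops to a single bond, and so does C9-C2. The product is an unbranched chain that carries the benzyl group's phenyl ring at one end and a double bond to C5 at the other.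

Where does the structure of the saddle point come from? The saddle point and the minima on both sides were optimised at B3LYP-D3(BJ)/def2-SVP, and each other level in this text is a single point on those geometries.

How high is the barrier at the geometry's own level? The setting, unless another is named: electronic energy, B3LYP-D3(BJ)/def2-SVP, the gas phase, with a barrier measured from the reactant at its lowest located minimum. For this boat saddle point the calculation has a 39.5 kcal/mol barrier at B3LYP-D3(BJ)/def2-SVP in the gas phase, in electronic energy, above the reactant at its lowest located minimum. The step comes with a reaction energy of -1.2 kcal/mol at B3LYP-D3(BJ)/def2-SVP in the gas phase, in electronic energy, between the reactant and the product, each at its lowest located minimum.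

What part does the dispersion term play in that barrier? At B3LYP-D3(BJ)/def2-SVP, in electronic energy, the D3(BJ) dispersion term lowers the barrier, counted from the reactant at its lowest located minimum, by 1.6 kcal/mol.

What stands at B3LYP/def2-SVP, the level with that term taken away? Here the saddle point lies at a 41.1 kcal/mol barrier at B3LYP/def2-SVP//B3LYP-D3(BJ)/def2-SVP in the gas phase, in electronic energy, above the reactant at its lowest located minimum. The two ends of the step are separated by a reaction energy of -3.7 kcal/mol at B3LYP/def2-SVP//B3LYP-D3(BJ)/def2-SVP in the gas phase, in electronic energy, between the reactant and the product, each at its lowest located minimum.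

The next basis set comes with B3LYP/6-31G(d). What are the numbers for this step there? Single points on those geometries yield a 40.9 kcal/mol barrier at B3LYP/6-31G(d)//B3LYP-D3(BJ)/def2-SVP in the gas phase, in electronic energy, above the reactant at its lowest located minimum. For the two ends they yield a reaction energy of -3.8 kcal/mol at B3LYP/6-31G(d)//B3LYP-D3(BJ)/def2-SVP in the gas phase, in electronic energy, between the reactant and the product, each at its lowest located minimum. In electronic energy in the gas phase, the change from B3LYP-D3(BJ)/def2-SVP to B3LYP/6-31G(d)//B3LYP-D3(BJ)/def2-SVP raises the barrier, counted from the reactant at its lowest located minimum, by 1.4 kcal/mol.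

The remaining level is ωB97X-D/def2-SVP. How high is the barrier of this step there? Single points on the same geometries come to a 47.8 kcal/mol barrier at ωB97X-D/def2-SVP//B3LYP-D3(BJ)/def2-SVP in the gas phase, in electronic energy, above the reactant at its lowest located minimum. The two ends are separated by a reaction energy of -0.9 kcal/mol at ωB97X-D/def2-SVP//B3LYP-D3(BJ)/def2-SVP in the gas phase, in electronic energy, between the reactant and the product, each at its lowest located minimum. In electronic energy in the gas phase, the change from B3LYP-D3(BJ)/def2-SVP to ωB97X-D/def2-SVP//B3LYP-D3(BJ)/def2-SVP raises the barrier, counted from the reactant at its lowest located minimum, by 8.3 kcal/mol.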